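The forecaster thought of charge at once on seeing this step: `c1(cc2c(cccc2)[nH]1)-c1c(nc(N)n[c:2]1[Cl:9])N[C@H]1[C@@H]([C@@H]([C@@H](CO)C1)O)O.C[NH:3]C>>c1ccc2c(c1)cc([nH]2)-c1c(nc(n[c:2]1[NH+:3](C)C)N)N[C@H]1[C@H](O)[C@H](O)[C@H](C1)CO.[Cl-:9]`. It reasoned that an ammonium ion and a chloride ion must part from a neutral pair with no base to help.

As drawn, the step is an attack by a neutral amine on a chlorine-bearing heteroaryl carbon.

Let us read the drawing slowly before we go on. The molecule on the left that bears chlorine is the substrate, and the small secondary amine is the dimethylamine. In the substrate, Cl9 sits on C2, a carbon of a pyrimidine ring. That ring also carries an amino group, a second nitrogen joined to a five-membered carbocycle with two hydroxyl-bearing positions and a hydroxymethyl group, and an indole group. On the right, C2-N3 is a new bond. C2-Cl9 is lost, and chloride stands alone.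

Now we follow the forecaster's thinking. The forecaster expected the ring nitrogen beside C2 to help by accepting negative charge. It reasoned that the two amino groups would donate strongly into the ring and make it much less electrophilic. The forecaster thought the twisted indole group would stand somewhat in the way of a secondary amine. The forecaster pictured some relief from the amine hydrogen leaning toward the departing chloride. The forecaster concluded that separating charge, the deactivated ring and the cost in entropy would outweigh that relief. The forecaster reasoned that such a ring would need the new bond substantially formed before chloride could leave. It expected C2-N3 to be clearly longer than a finished bond. It expected C2-Cl9 to be well stretched from its normal length.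

We turn now to the calculation.

The coordinates and energies stem from a neural network potential, OrbMol v2. Values are gas-phase free energy (low modes after Grimme, at 298 K and 1 atm), measured from the two partners' complex, except where stated.

How high is this step? The climb comes out as a barrier of 20.6 kcal/mol. The blind guess of 35.0 kcal/mol for the barrier ended up 14.4 kcal/mol too high. For the step as a whole we write down a -14.2 kcal/mol reaction energy, between the path's two minima, with the products still together as an ion pair. A single initial conformer stands behind the barrier.

Next we draw the geometry, and we take the nitrogen side. The calculation shows C2-N3 at 1.47 Å at the path's product end, and beside it we put a C2-N3 distance of 1.81 Å at the saddle point. The guess of 1.70 Å for C2-N3 was 0.11 Å too short.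

Before we go on to chlorine, we need one convention on the board: GFN2-xTB gave charges and Wiberg bond orders. On the nitrogen side we now add a C2-N3 bond order of 0.48 in the transition structure. Charge is the next thing to look at. The dimethylamine has given up charge at the saddle point, and the substrate has taken up charge at the transition state.

That leaves the chlorine side. Here the board gets a C2-Cl9 bond order of 0.83 at the saddle. For the distances, the reactant carries C2-Cl9 of length 1.73 Å at the start of the path, and next to it we write a C2-Cl9 distance of 1.85 Å at the saddle point. The guess of 2.30 Å for C2-Cl9 came out 0.45 Å too long. The potential was fitted to ωB97M-V with def2-TZVPD. The energy of the saddle point was lowered by three tenths of a kcal/mol, to agree with DFT on similar steps.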